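B: What does this step cost, and where on the path does its saddle point lie?

A: Start from the drawing: `N#CC[C@H:7]1[CH:6]=[CH:1][C:3]1=O>>N#CC/[CH:7]=[CH:6]/[CH:1]=[C:3]=O`.

A: As drawn, from left to right, this step is an electrocyclic ring opening of a cyclobutenone to a vinylketene.

B: Read the structures for me. What is in the ring, and what hangs on it?

A: The reactant is a four-membered ring holding a ketone and a carbon-carbon double bond. C3 carries the doubly bonded oxygen. C1 and C6 share the ring double bond. C7 carries a hydrogen and a methylene bearing the cyano group.

B: And what has to change?

A: One bond breaks: C3-C7. The drawn product also demands a shift elsewhere. C3-C1 rises to a double bond, C6-C7 rises to a double bond, and C1-C6 drops to a single bond.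

B: How stretched is the breaking bond at the saddle point, and how far has it come?

A: Charges are IAO charges and bond orders are Wiberg bond orders in the IAO basis, at B3LYP-D3(BJ)/def2-SVP. The calculation has C3-C7 at 1.57 Å at the reactant end of the path and C3-C7 at 2.09 Å at the transition state. The saddle point carries a bond order of 0.44 for C3-C7. In terms of progress, C3-C7 stands at 55% of its change in bond order.

B: What about the three bonds of the shift?

A: The optimised saddle point has a bond order of 1.32 for C3-C1, a bond order of 1.32 for C6-C7 and a bond order of 1.46 for C1-C6.

B: That brings me to my question about position. Where does it lie between the two ends?

A: The transition state is central, and the path has a single stage.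

B: C3 and C7 are the two ends of the breaking bond. What happens to the charge on each?

A: On C7, the computed structures give C7 with a charge of -0.15 e at the reactant end of the path and C7 with a charge of -0.22 e at the transition state. On C3, they give C3 with a charge of 0.38 e at the reactant end of the path and C3 with a charge of 0.39 e at the transition state.

B: Now the cost. How high is the barrier?

A: Unless something else is named, barriers are counted from the minimum at the reactant end of the path and given in electronic energy, in the gas phase, at ωB97M-V/def2-TZVP//B3LYP-D3(BJ)/def2-SVP. For this opening, the calculation arrives at a 26.7 kcal/mol barrier at ωB97M-V/def2-TZVP//B3LYP-D3(BJ)/def2-SVP in the gas phase, in electronic energy, above the minimum at the reactant end of the path.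

B: Where does the step end?

A: The open chain ends the step with a reaction energy of -3.2 kcal/mol at ωB97M-V/def2-TZVP//B3LYP-D3(BJ)/def2-SVP in the gas phase, in electronic energy, between the minima at the two ends of the path.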